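Look first at what sits on the reacting atoms in this step: `O=c1o[cH:7][cH:3][cH:9][c:2]1Cl.c1coc([C:5]#[CH:4])n1>>O=C1O[C@H:7]2[CH:3]=[CH:9][C@:2]1(Cl)[CH:4]=[C:5]2c1ncco1`. The step drawn here, read from left to right, is a Diels-Alder reaction of a 2-pyrone with an alkyne.

What do you find at the two ends of the pyrone `O=c1o[cH:7][cH:3][cH:9][c:2]1Cl`? C2 carries a chlorine atom and is bonded to the carbonyl carbon of the six-membered ring. C7, at the other end, carries a hydrogen atom and is bonded to the ring oxygen. Between them stand C9 and C3, each with one hydrogen atom. Now the alkyne `[CH:4]#[C:5]c1ncco1`: what does it bring? C4 is its terminal carbon and carries a hydrogen atom. C5 carries an oxazole ring, attached through the ring carbon that stands between the oxygen and the nitrogen of that ring.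

Which bonds are new in the product `O=C1O[C@H:7]2[CH:3]=[CH:9][C@:2]1(Cl)[CH:4]=[C:5]2c1ncco1`? You can read off two. C2-C4 forms, which joins the chlorine-bearing carbon to the terminal alkyne carbon. C7-C5 forms, which joins the carbon next to the ring oxygen to the oxazole-bearing carbon. And what is gone? No pair of atoms loses its bond outright, but the multiple bonds are redrawn. Write the pyrone with alternating double bonds and you see that C2-C9 drops to a single bond. C3-C7 drops to a single bond as well, while C9-C3 rises to a double bond. The triple bond C4-C5 drops to a double bond. In the product, C2 and C7 are bridgeheads joined by three bridges: the carbonyl carbon with the ring oxygen, C9 with C3, and C4 with C5.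

Each reaction energy is taken between the separate, relaxed molecules of the two sides; both levels are run on one set of geometries, from B3LYP-D3(BJ)/def2-SVP; electronic energies in the gas phase are used throughout. For this step the calculation gives a reaction energy of -41.9 kcal/mol at B3LYP-D3(BJ)/def2-SVP and of -44.5 kcal/mol at ωB97M-V/def2-TZVP, a shift of -2.6 kcal/mol. In this class, with 389 steps counted, the same change of level shifts the reaction energy by -2.1 kcal/mol in the median, by -3.2 kcal/mol to -1.2 kcal/mol in eight of ten; this step, one of those counted, lies inside that span. For a further step in this class, the class's rule gives that step's reaction energy at ωB97M-V/def2-TZVP as the one at B3LYP-D3(BJ)/def2-SVP less 2.1 kcal/mol, with a margin of 1.1 kcal/mol, that span's farthest reach from its median; the margin is on the shift between the two levels alone, not on how accurate either level is. On this step: -41.9 kcal/mol less 2.1 kcal/mol gives -44.0 kcal/mol; at ωB97M-V/def2-TZVP the calculation gives -44.5 kcal/mol; the difference, 0.5 kcal/mol, is inside the margin.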